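Looking at `c1ccc(cc1)COC1/C(=C/Cn2c3[c:5](nccc3nc2)[Cl:2])OC(=O)C=1OCc1ccccc1.C1[NH:6]CCC1>>O(C1=C(C(=O)O/C1=C\Cn1c2[c:5](nccc2nc1)[NH+:6]1CCCC1)OCc1ccccc1)Cc1ccccc1.[Cl-:2]`, how high does the barrier lie, and how long are C5-N6 and C5-Cl2 in the transition state?

Let us take this patiently and begin where the forecaster began, with the structures alone. The forecaster reasoned that the nitrogen of the pyrrolidine would attack C5 and that chloride would depart. The step is an attack by a neutral amine on a heteroaryl carbon that bears chlorine. The substrate carries Cl2 on C5, and the pyrrolidine brings N6. C5-N6 forms and C5-Cl2 breaks, and N6 carries a positive charge in the product.

Now follow the forecaster's reasoning toward a number. The forecaster reasoned that the ring nitrogen next to C5 would accept the negative charge as the amine added. It thought that the fused imidazole would donate into the six-membered ring, and that this would leave only a moderately good electrophile. The main difficulty was expected to lie in the gas phase, where a neutral amine and a neutral ring would have to separate charge. The forecaster concluded that a charged addition intermediate would be poorly stabilised, and that one transition state should carry both bond changes. A weak contact between the hydrogen on N6 and the departing chlorine was expected to give some relief. The forecaster reasoned that the loss of aromatic character and the separation of charge would both add to the barrier. C5-N6 was expected to be somewhat longer than a normal single bond at the transition state. The forecaster reasoned that C5-Cl2 would be stretched well beyond its normal length, with chloride leaving late once C5 had become nearly tetrahedral.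

Now to the calculation. Counting starts at the partners' complex, in gas-phase electronic energy. The geometries and energies were taken from OrbMol v2, a neural network potential.

For this step the computation finds a barrier of 23.0 kcal/mol. The blind guess of 33.0 kcal/mol for the barrier was 10.0 kcal/mol too high. For the overall step there is a reaction energy of -12.8 kcal/mol, between the minima at either end, where the products remain together as an ion pair. Just one starting conformer and arrangement of the partners was followed.

Next, the saddle point itself. Charges and Wiberg bond orders were computed with GFN2-xTB. The two changing bonds appear there as C5-N6 with a bond order of 0.47 at the saddle point and C5-Cl2 with a bond order of 0.77. As for the two partners, the substrate has taken up electron density at the saddle point, and the pyrrolidine has given up electron density at the transition state.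

That leaves the lengths, and we take the new bond next. The optimised saddle point has C5-N6 of length 1.82 Å at the transition state. The forecast of 1.67 Å for C5-N6 turned out 0.15 Å too short. In the product, the same atoms show C5-N6 at 1.46 Å at the product end of the path.

Finally, the bond to chlorine. The reactant has C5-Cl2 measuring 1.74 Å at the reactant end, and the saddle point has a C5-Cl2 separation of 1.90 Å at the transition state. The forecast of 2.25 Å for C5-Cl2 ended up 0.35 Å too long. The potential imitates ωB97M-V/def2-TZVPD. To agree with DFT on like steps, the energy of the saddle point was lowered by three tenths of a kcal/mol.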